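In `C[C:4](=[O:1])/[CH:2]=[CH:9]\[O:6][C:5](=O)c1ncco1>>C/[C:4]([O:1][C:5](=O)c1ncco1)=[CH:2]/[CH:9]=[O:6]`, C4 carries a methyl group and the ketone oxygen O1, C9 carries one hydrogen and the ester oxygen O6, and the acyl carbon C5 carries its own carbonyl oxygen and an oxazole ring, joined through the ring carbon that lies between the ring nitrogen and the ring oxygen. As drawn, from left to right, this step is a 1,5-shift of an acyl group between the two oxygens of an enol ester of a 1,3-dicarbonyl compound. The reactant links a methyl ketone to an enol ester through the C2-C9 double bond, on which C4 and O6 are drawn cis, and C2 bears one hydrogen. The chain O1, C4, C2, C9, O6 connects the two oxygens. At its ends, O6-C5 breaks and O1-C5 forms. Within it, C2-C9 drops to a single bond, C4-C2 rises to a double bond, O1-C4 drops to a single bond and C9-O6 rises to a double bond. The product `C/[C:4](=[CH:2]/[CH:9]=[O:6])[O:1][C:5](=O)c1ncco1` is an aldehyde at C9, and its ester oxygen is now O1 on C4. Gas phase, electronic energies, barriers from the reactant at its lowest located minimum; the geometries come from B3LYP-D3(BJ)/def2-SVP. -0.8 kcal/mol: by so much this step's barrier moves from B3LYP/def2-SVP, 19.3 kcal/mol, to B3LYP-D3(BJ)/def2-SVP, 18.5 kcal/mol. Over 246 steps of the class, computed alike, that change has a median of -0.2 kcal/mol; its middle eight tenths run from -1.8 kcal/mol to +0.3 kcal/mol: this step lies inside that span. In the median the class hardly moves, by -0.2 kcal/mol: what matters is the allowance; take the barrier at B3LYP/def2-SVP of a next step computed alike and add the median of its class; the barrier at B3LYP-D3(BJ)/def2-SVP should lie within 1.6 kcal/mol of that: in the class itself that held for eight of ten or more of the steps. If nothing is added, this step's barrier at B3LYP/def2-SVP is 0.8 kcal/mol off the one at B3LYP-D3(BJ)/def2-SVP; the class's median added gives a sum of 19.1 kcal/mol, 0.6 kcal/mol away: within the allowance. This step belongs to the 246 steps counted.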